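A: Start with the ring of `CC(=O)OC[c:4]1[n:2][n:5][n:7](-c2ccccc2)[n:9]1`. C4 carries a methylene group, and that methylene carries the oxygen of an acetate ester. N7 carries the phenyl group.

B: And the ring itself?

A: It is five-membered, with one carbon and four nitrogens, running C4, N2, N5, N7, N9 and back to C4. C4 has N2 and N9 as its ring neighbours, and N7 has N5 and N9.

B: Then N2 and N5 carry no substituent at all. Each of them has its two ring bonds and nothing else.

A: Correct. Now the whole reaction: `CC(=O)OC[c:4]1[n:2][n:5][n:7](-c2ccccc2)[n:9]1>>CC(=O)OC[C:4]#[N+:9][N-:7]c1ccccc1.[N:2]#[N:5]`.

B: Which atoms leave?

A: N2 and N5 leave as the pair `[N:2]#[N:5]`. N5-N2 stays intact as a link and is drawn there as a triple bond.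

B: How many bonds have to break to set that pair free?

A: Two bonds break, C4-N2 and N7-N5. They are the two bonds that flank the departing pair.

B: What remains of the ring?

A: A chain of three atoms, C4, N9 and N7, in `CC(=O)OC[C:4]#[N+:9][N-:7]c1ccccc1`. C4-N9 is drawn there as a triple bond. N9 bears a formal plus charge, N7 bears a formal minus charge, and the molecule stays neutral overall.

B: And the carbonyl of the ester and the phenyl ring carry no labels, since they stand outside the bonds that change. How high is the price of this ring opening?

A: Energies are electronic, at B3LYP-D3(BJ)/def2-SVP; the barrier is counted from the minimum at the reactant end of the path; each number in a solvent rests on single points at the gas-phase geometries and is set against the gas phase; 0.5 kcal/mol or less counts as about the same.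

B: The calculation finds a barrier of 38.1 kcal/mol in the gas phase.

A: In acetonitrile the conductor-like model raises the barrier by 1.9 kcal/mol and SMD raises it by 2.7 kcal/mol.

B: In toluene the conductor-like model raises the barrier by 1.1 kcal/mol and SMD raises it by 1.8 kcal/mol.

A: The ester and the phenyl group stay on their atoms on both sides of the arrow.

B: In the conductor-like model the barrier comes out 0.8 kcal/mol higher in acetonitrile than in toluene.

A: By charge is meant the IAO charge.

B: The labelled atoms are the ring atoms as drawn, C4, N2, N5, N7 and N9; at them C4-N2 and N7-N5 break, while C4-N9 and N5-N2 are drawn as triple bonds in the products.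

A: Signs aside, the labelled atoms bear 0.57 e less charge at the transition state than at the reactant end of the path. Take 100 steps computed alike whose labelled atoms bear over 0.10 e less charge, signs aside, at the transition state: acetonitrile in the conductor-like model lowers the barrier in 31 of them, leaves it about the same in 35 and raises it in 34; this step is among the 34 with the higher barrier; in SMD acetonitrile raises this step's barrier.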